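The forecaster's first thought was that the amino group would have to swing across a cramped cyclic array with no outside helper. The structures themselves say what must happen. In `C[C:1](C)=[N:2]O[C:7](=O)[NH2:3]` the amide nitrogen N3 is attached to the carbonyl carbon C7, and C7 is tied through an oxygen to the oxime nitrogen N2, which is drawn doubly bonded to C1. In `C[C:1](C)([N:2]1O[C:7]1=O)[NH2:3]` N3 stands on C1, and N2, the oxygen and C7 make a ring of three atoms. Read bond by bond, C1-N3 forms, C7-N2 forms, and C7-N3 breaks. The reacting atoms C1, N2, C7 and N3 make up a ring of four atoms at the transition state.

What would one have to know to put a height on such a step? The forecaster reasoned that the migrating nitrogen would need to bridge C7 and C1 while N2 bent toward the carbonyl carbon. It thought that this would be electronically awkward. The forecaster argued that the two methyl groups on C1 would hamper the approach of N3. It reasoned that the small ring of the product and the lost stabilisation of the carbamate should place the product high above the reactant. From this it expected a very large barrier. The forecaster concluded that the transition state should look like the product, that both new bonds should be developed there, and that the breaking of the old bond should have gone a long way. It expected the closing bond from N2 to C7 to be still stretched at that point. It expected the bond from C7 to N3 to be extended even beyond that.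

The first thing a sceptic wants is the geometry at the saddle point. How close has N2 come to the carbonyl carbon? The calculation gives a C7-N2 distance of 1.96 Å at the transition state, against a C7-N2 distance of 1.39 Å at the product end of the path. On this length: the blind forecast of 1.85 Å for C7-N2 at the transition state came out 0.11 Å too short, which counts as a hit.

How far has the amino group let go of C7? The starting value is needed as a reference, and the calculation gives a C7-N3 distance of 1.35 Å at the reactant end of the path. At the saddle point it gives a C7-N3 distance of 1.63 Å at the transition state. On this length: the forecast of 1.95 Å for C7-N3 came out 0.32 Å too long.

Where is N3 with respect to its new partner? The calculation gives a C1-N3 distance of 1.55 Å and a C1-N3 distance of 1.44 Å at the product end of the path.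

Is this a true saddle point, and what moves in it? The calculation gives a single imaginary frequency of 211i cm-1. Within that mode, of the stretching of the three forming and breaking bonds in the imaginary mode, C7-N2 makes up 85%.

Now the height. A convention has to be fixed before any energy means anything: energies are given in electronic energy at ωB97M-V/def2-TZVP//B3LYP-D3(BJ)/def2-SVP in the gas phase, unless something else is named, and a barrier is counted from the minimum at the reactant end of the path. The calculation gives a barrier in electronic energy above the minimum at the reactant end of the path at ωB97M-V/def2-TZVP//B3LYP-D3(BJ)/def2-SVP in the gas phase that comes to 63.9 kcal/mol. On the barrier: the blind forecast of 70.0 kcal/mol for the barrier in electronic energy above the minimum at the reactant end of the path at ωB97M-V/def2-TZVP//B3LYP-D3(BJ)/def2-SVP in the gas phase came out 6.1 kcal/mol too high. How does the far end of the path lie relative to the start? The calculation gives a reaction energy of 34.1 kcal/mol in electronic energy between the minima at the two ends of the path at ωB97M-V/def2-TZVP//B3LYP-D3(BJ)/def2-SVP in the gas phase.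

Lengths alone do not say how much of each bond has changed, and a second measure is needed. For what comes next, the bond orders are of Wiberg's kind, in the IAO basis and the charges are IAO charges, at B3LYP-D3(BJ)/def2-SVP. For the bond to the former imine carbon, C1-N3 stands at 80% of its change in bond order at the transition state. For the ring closure, C7-N2 stands at 27% of its change in bond order, and for the departing bond, C7-N3 stands at 45% of its change in bond order. As for the sequence, along the path C1-N3 changes before C7-N2, and along the path C7-N3 lags behind C1-N3. Does the path pause anywhere between these events? The calculation finds that along the path the bonds change in one stage.

One question remains: where on the way from reactant to product does the saddle point sit? The measure for this is the mean over the bonds, and on average the three forming and breaking bonds stand at 51% of their change in bond order at the transition state. On the position of the transition state: the blind forecast that the transition state would be late does not hold: this is a central transition state.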